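`CC(C)[C:7](C)=[C:6]=O.COC[CH:2]=[O:9]>>COC[C@@H:2]1[C@@:7](C)(C(C)C)[C:6](=O)[O:9]1`

`CC(C)[C:7](C)=[C:6]=O.CC(C)[CH:2]=[O:9]>>CC(C)[C@@:7]1(C)[C:6](=O)[O:9][C@@H:2]1C(C)C`

Read from left to right, both reactions drawn here are of one class: each is a [2+2] cycloaddition of a ketene with a carbonyl compound to a beta-lactone.

The single change between the two structures is the group on C2: the methoxymethyl member carries a methoxymethyl group there, the isopropyl member an isopropyl group. C2 is the aldehyde carbon and one of the reacting atoms, which places the changed group directly on an atom that takes a new bond. In the methoxymethyl group, a methylene carbon links C2 to the ether oxygen; in the isopropyl group, a methine carbon bonded to C2 bears two methyl groups. The ketene is identical in both members: C7 bears a methyl group and a further isopropyl group and is double-bonded to C6, which is in turn double-bonded to its oxygen. In each aldehyde, C2 bears one hydrogen and is double-bonded to O9. Two bonds form, C7-C2 and C6-O9, while C7-C6 drops to a single bond and C2-O9 drops to a single bond. Each product is a four-membered ring of C2, C7, C6 and O9. C6 keeps its carbonyl oxygen outside the ring, C7 holds the methyl and isopropyl groups, and C2 holds its hydrogen and the varied group. Each product is drawn as one stereoisomer, with stereocentres at C2 and C7.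

At 1.0 kcal/mol or less a gap counts as too close to call; for either member a barrier is the height above the separated molecules; the geometries come from B3LYP-D3(BJ)/def2-SVP for both levels; the kind of energy and the medium stay the same throughout: electronic energy, in the gas phase.

At B3LYP/def2-SVP the barrier is 28.6 kcal/mol for the methoxymethyl member and 29.6 kcal/mol for the isopropyl member; with 1.0 kcal/mol between the two, the barriers are too close to call.

For the methoxymethyl member the barrier at B3LYP-D3(BJ)/def2-SVP is 20.2 kcal/mol, for the isopropyl member it is 21.4 kcal/mol: the methoxymethyl member has the lower barrier, by 1.2 kcal/mol.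

The barriers move by -8.4 kcal/mol for the methoxymethyl member and by -8.2 kcal/mol for the isopropyl member between B3LYP/def2-SVP and B3LYP-D3(BJ)/def2-SVP; the gap, the isopropyl member's barrier less the methoxymethyl member's, goes from +1.0 kcal/mol to +1.2 kcal/mol: a move of 0.2 kcal/mol.

Across 461 counted pairs of 357 reactions in this class, a gap moves by 0.7 kcal/mol in the median where a barrier moves by 5.6 kcal/mol (sizes alone), and by 1.4 kcal/mol or less in eight pairs of ten; taken over the 356 pairs whose gap is called at B3LYP/def2-SVP: the same order at B3LYP-D3(BJ)/def2-SVP in 318, the other order in 1, too close to call in 37; the class's count takes in this pair too.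

If a further pair of this class is in question, what the gap is at B3LYP/def2-SVP serves as the estimate at B3LYP-D3(BJ)/def2-SVP, and eight of ten stay within 1.4 kcal/mol of that; a single barrier is another matter: its median move, 5.6 kcal/mol, is at least twice the gap's, 0.7 kcal/mol; how true either level is lies outside these numbers.

This pair's gap moves by 0.2 kcal/mol, within the allowance of 1.4 kcal/mol; too close to call at B3LYP/def2-SVP, the pair's order is called at B3LYP-D3(BJ)/def2-SVP: the methoxymethyl member has the lower barrier.

How often such an estimate holds was counted on some computed cases of the class; for further cases it may hold less often.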